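In `C1CC([C:2]#[N+:1][CH-:6][C:5](C2CC2)=[O:4])C1>>C1CC([c:2]2[o:4][c:5](C3CC3)[cH:6][n:1]2)C1`, a cyclobutyl group sits on C2 and a cyclopropyl group on C5. C2 is joined to N1 by a triple bond, and N1 bears a formal plus charge. The other neighbour of N1 is C6, a carbon with one hydrogen and a formal minus charge. C6 is bonded to C5, and C5 carries O4 as a carbonyl oxygen.

The step drawn here, read from left to right, is a ring closure of a C-acyl nitrile ylide to an oxazole. Which bonds must change on the way to `[cH:6]1[n:1][c:2](C2CCC2)[o:4][c:5]1C1CC1`? One new bond forms, C2-O4, and it closes the ring. C5-O4 drops to a single bond. C6-C5 rises to a double bond. C2-N1 is drawn triple on the left and double on the right. N1, C2, O4, C5 and C6 make up the new ring, and each of the two carbon groups stays on its atom.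

Where does the path come from? The saddle point and the minima on both sides were optimised at B3LYP-D3(BJ)/def2-SVP, and every other level here is a single point on those geometries. How high is the barrier to this ring closure, how far does it differ from level to level, and what of the reaction energy? Here the level is B3LYP-D3(BJ)/def2-SVP in the gas phase, energies are told in electronic energy and a barrier is measured from the reactant at its lowest located minimum, save where something else is named.

Take the differences between levels before the barriers. For the first of the three other levels, going from B3LYP-D3(BJ)/def2-SVP to M06-2X/def2-TZVP//B3LYP-D3(BJ)/def2-SVP, in electronic energy in the gas phase, moves the barrier, counted from the reactant at its lowest located minimum, by 0.4 kcal/mol: the two values count as about the same. And with PBE0-D3(BJ)/def2-SVP, where the basis set stays as it was? There, going from B3LYP-D3(BJ)/def2-SVP to PBE0-D3(BJ)/def2-SVP//B3LYP-D3(BJ)/def2-SVP, in electronic energy in the gas phase, moves the barrier, counted from the reactant at its lowest located minimum, by 0.3 kcal/mol: the two values count as about the same. And with PBE0-D3(BJ)/def2-TZVP, the same functional on a second basis set? In that case, going from B3LYP-D3(BJ)/def2-SVP to PBE0-D3(BJ)/def2-TZVP//B3LYP-D3(BJ)/def2-SVP, in electronic energy in the gas phase, moves the barrier, counted from the reactant at its lowest located minimum, by 0.3 kcal/mol: the two values count as about the same.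

What, then, are the barriers themselves? In the calculation, on the geometries optimised at B3LYP-D3(BJ)/def2-SVP, the saddle point's and those of the minima on both sides, the barrier in electronic energy above the reactant at its lowest located minimum in the gas phase comes to 1.5 kcal/mol at B3LYP-D3(BJ)/def2-SVP, 1.1 kcal/mol at M06-2X/def2-TZVP, 1.2 kcal/mol at PBE0-D3(BJ)/def2-SVP and 1.2 kcal/mol at PBE0-D3(BJ)/def2-TZVP.

Now the energy of the whole step, from `O=C([CH-][N+]#CC1CCC1)C1CC1` to `c1nc(C2CCC2)oc1C1CC1`, taken level by level. The calculation begins with a reaction energy of -36.0 kcal/mol in electronic energy between the reactant and the product, each at its lowest located minimum at B3LYP-D3(BJ)/def2-SVP in the gas phase. Next stands a reaction energy of -42.4 kcal/mol in electronic energy between the reactant and the product, each at its lowest located minimum at M06-2X/def2-TZVP//B3LYP-D3(BJ)/def2-SVP in the gas phase. Then comes a reaction energy of -42.2 kcal/mol in electronic energy between the reactant and the product, each at its lowest located minimum at PBE0-D3(BJ)/def2-SVP//B3LYP-D3(BJ)/def2-SVP in the gas phase. The last entry is a reaction energy of -41.4 kcal/mol in electronic energy between the reactant and the product, each at its lowest located minimum at PBE0-D3(BJ)/def2-TZVP//B3LYP-D3(BJ)/def2-SVP in the gas phase.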